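`CNC[CH:3](C)[OH:4]`

A hydroxyl group, a methyl group, a methylene group and one hydrogen sit on the reacting carbon C3 in `CNC[CH:3](C)[OH:4]>>CNC[C:3](C)=[O:4].[H][H]`. This step is classed by the bonds that change in it: a hydrogen-hydrogen bond forms, a carbon-hydrogen bond breaks, a hydrogen-oxygen bond breaks and a carbon-oxygen single bond becomes a double bond; the other members are steps that start from one molecule, taken from two public data sets and computed anew, that share this pattern. Membership goes by the changing bonds and by which of them share an atom, not by what else the molecule bears; the largest member has 9 non-hydrogen atoms.

What is the starting molecule? `CNC[CH:3](C)[OH:4]` is an open-chain secondary alcohol that is also a secondary amine. The methylene group on C3 leads to a nitrogen bearing one hydrogen and a methyl group, and this nitrogen is none of the reacting atoms. Those are C3, its hydroxyl oxygen O4, the hydroxyl hydrogen H4, and H3, the hydrogen on C3.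

Which bonds change, and between which atoms? Two bonds break, C3-H3 and O4-H4, and they stand on the neighbouring atoms C3 and O4. H4-H3 forms, a new bond between the two hydrogens, and both leave as one molecule, `[H][H]`. C3-O4 rises to a double bond. At the saddle point the reacting atoms form a ring of four atoms: C3, O4, H4 and H3.

What is new in the product? `CNC[C:3](C)=[O:4]` is a ketone: C3 is now a carbonyl carbon with O4 as its carbonyl oxygen, and both have given up their hydrogens.

The geometries come from B3LYP-D3(BJ)/def2-SVP; the barriers, electronic energies in the gas phase, count from the minimum at the reactant end of the path.

Between B3LYP-D3(BJ)/def2-SVP and ωB97M-V/def2-TZVP this step's barrier moves by +2.1 kcal/mol: from 85.4 kcal/mol to 87.5 kcal/mol. Its class, 106 steps computed alike, has a median of +2.6 kcal/mol for that change, with eight of ten from +1.9 kcal/mol to +5.4 kcal/mol: this step lies inside that span. The class moves by +2.6 kcal/mol in the median, by less than its allowance; on a single step the median may help or not; what carries over to a next step computed alike is the barrier at B3LYP-D3(BJ)/def2-SVP plus the class's median, with an allowance of 2.8 kcal/mol, as an estimate of the barrier at ωB97M-V/def2-TZVP: eight of ten or more of the counted steps lay inside. This step's own barriers, 85.4 kcal/mol at B3LYP-D3(BJ)/def2-SVP and 87.5 kcal/mol at ωB97M-V/def2-TZVP, differ by 2.1 kcal/mol; once the median is added the distance is 0.5 kcal/mol (the sum: 88.0 kcal/mol): within the allowance. The 106 steps counted include this step.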